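`CC(=O)[C:7](C)=[N+:8]=[N-:2].Cl[C:6]#[CH:3]`

An acetyl group and a methyl group sit on C7, the carbon end of the diazo unit, while a chlorine atom sits on C6 of the alkyne, whose other carbon, C3, carries a hydrogen: `CC(=O)[C:7](C)=[N+:8]=[N-:2].Cl[C:6]#[CH:3]>>CC(=O)[C@:7]1(C)[N:8]=[N:2][CH:3]=[C:6]1Cl`. In the diazo unit, C7 is doubly bonded to N8 and N8 is doubly bonded to N2. N8 bears the formal positive charge and N2 the formal negative charge. C7, N8 and N2 thus make a chain of three atoms with C7 and N2 at its ends, and the alkyne offers two carbons joined by a triple bond. Linking both ends of the chain to the two alkyne carbons closes a ring, and two orientations of the alkyne can be drawn for that closure. The product as drawn shows the one in which C6, with its chlorine, is bonded to C7, and C3, with its hydrogen, is bonded to N2. So C7-C6 and N2-C3 are the two new bonds. The product ring holds five atoms: C7, N8, N2, C3 and C6. C7 is now a ring carbon with four single bonds, to the acetyl carbon, the methyl group, N8 and C6, and it is the stereocentre of the product as drawn. The formal charges of N8 and N2 are gone from the drawing. The acetyl group stands on C7 on both sides of the arrow, with none of its bonds among those that change. At the saddle point of this step the reacting atoms form a ring of five atoms, and the acetyl carbonyl group is s-trans to the reacting C7-N8 double bond. How high is the pass on the way to the ring? Each number in a solvent rests on single points at the gas-phase geometries, in electronic energy at B3LYP-D3(BJ)/def2-SVP, and is set against the gas phase; the barrier is counted from the complex of the two partners; up to 0.5 kcal/mol counts as about the same. The calculation gives the ring closure a barrier of 18.6 kcal/mol in the gas phase. With the conductor-like model, acetonitrile raises the barrier by 0.9 kcal/mol; toluene raises it by 0.5 kcal/mol: the second counts as about the same as in the gas phase. With SMD, acetonitrile raises the barrier by 0.1 kcal/mol; toluene lowers it by 0.1 kcal/mol: both count as about the same as in the gas phase. The two continuum models part most for acetonitrile: SMD gives a barrier 0.8 kcal/mol lower than the conductor-like model. By charge is meant the IAO charge. The labelled atoms are C7, N8 and N2 of the diazo unit and C6 and C3 of the alkyne: C7-C6 and N2-C3 form, C7-N8 drops to a single bond, C6-C3 drops to a double bond, and N8-N2 is drawn as a double bond on both sides of the arrow. Signs aside, the labelled atoms bear 0.21 e less charge at the transition state than at the reactant end of the path. Of every 100 steps computed alike whose labelled atoms bear over 0.10 e less charge, signs aside, at the transition state, acetonitrile in the conductor-like model lowers the barrier in 31, leaves it about the same in 36 and raises it in 33: this step is one of the 33 with the higher barrier; in SMD acetonitrile leaves this step's barrier about the same.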